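Which bonds have to be made and broken, atom by atom, in `N#Cc1ccc(-c2ccc(-[c:2]3[n:4][s:8][c:6](=O)[o:3]3)cc2)cc1>>N#Cc1ccc(-c2ccc([C:2]#[N+:4][S-:8])cc2)cc1.O=[C:6]=[O:3]`? As drawn, from left to right, this step is a loss of carbon dioxide from a 1,3,4-oxathiazol-2-one to a nitrile sulfide. The left side is a single molecule, `N#Cc1ccc(-c2ccc(-[c:2]3[n:4][s:8][c:6](=O)[o:3]3)cc2)cc1`: a biphenyl with a cyano group at the para position of one benzene ring and a five-membered heterocycle at the para position of the other. Read round that heterocycle, the atoms run C2, N4, S8, C6, O3, and O3 closes back onto C2. C2 carries the biphenyl through a bond to a benzene ring carbon, and it has N4 and O3 as its ring neighbours. C6 is a carbonyl carbon: its unlabelled oxygen sits outside the ring, and S8 and O3 are its ring neighbours. Two bonds break, C2-O3 and S8-C6. The drawing has no new bond between atoms that were apart on the left. The right side holds two molecules. The first is `N#Cc1ccc(-c2ccc([C:2]#[N+:4][S-:8])cc2)cc1`, the nitrile sulfide, where the biphenyl on C2 ends in a chain of three atoms, C2, N4 and S8. C2-N4, a double bond in the ring, is a triple bond here. N4 carries a formal positive charge, and S8, now the end atom with N4 as its one neighbour, carries a formal negative charge. The second is `O=[C:6]=[O:3]`, carbon dioxide, made of C6, O3 and the former carbonyl oxygen. C6-O3, a single bond in the ring, rises to a double bond. The geometries come from B3LYP-D3(BJ)/def2-SVP and stay the same at both levels; a reaction energy is the difference between the separate, relaxed molecules of the two sides; electronic energies in the gas phase are used throughout. At B3LYP-D3(BJ)/def2-SVP this step's reaction energy is 14.6 kcal/mol; at ωB97M-V/def2-TZVP it is 22.3 kcal/mol: a shift of +7.7 kcal/mol. In this class, with 261 steps counted, shifts run from +6.1 kcal/mol to +9.0 kcal/mol in eight cases of ten, with a median of +7.5 kcal/mol; this step, one of those counted, lies inside that span. As to a further step of the class, the class's rule gives its reaction energy at ωB97M-V/def2-TZVP as the one at B3LYP-D3(BJ)/def2-SVP plus 7.5 kcal/mol; the margin is 1.5 kcal/mol, as far as that span reaches from the median; the margin tells how well the one level can stand in for the other in this class, not how accurate either is. For this step the rule yields 14.6 kcal/mol plus 7.5 kcal/mol, that is 22.1 kcal/mol, where ωB97M-V/def2-TZVP gives 22.3 kcal/mol; 0.2 kcal/mol apart, inside the margin.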